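Let us put the ring on the board and read what sits where. We have a five-membered ring, `C[C:3]1=[C:7](C=O)[C:6](=[O:2])[C:4](=[O:1])[N:10]1C`. N10 carries a methyl group and so does its neighbour C3. C7 carries the formyl group. C6 and C4 sit side by side as carbonyl carbons, C6 with O2 and C4 with O1, and C4 is bound to N10 on its other side. The whole step as drawn is `C[C:3]1=[C:7](C=O)[C:6](=[O:2])[C:4](=[O:1])[N:10]1C>>C/[C:3]([C:7](C=O)=[C:6]=[O:2])=[N:10]\C.[C-:4]#[O+:1]`. As drawn, from left to right, this step is a loss of carbon monoxide from a pyrrole-2,3-dione to an imidoylketene. Two bonds break, N10-C4 and C4-C6, so C4 leaves with O1 as carbon monoxide. In the open chain N10-C3 rises to a double bond, C6-C7 rises to a double bond and C7-C3 drops to a single bond, with C6 as the centre of the ketene and O2 still on it; in the carbon monoxide C4-O1 rises to a triple bond.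

Before any numbers, we take the forecaster's reasoning. The forecaster reasoned that C4-C6 would be the weak bond because it joins two carbonyl carbons. The forecaster argued that the formyl group on C7 would welcome the developing ketene. The forecaster thought that N10-C4 would be strengthened as an amide bond by the lone pair on N10. From this it expected C4-C6 to stretch first and N10-C4 to give way only afterward. The forecaster concluded that the path would run in two stages. The forecaster reasoned that the ketene and the imine would be reached only once both bonds were largely broken, so the transition state should be late. The forecaster judged the barrier from the strong heating that a rigid cyclic keto amide should need.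

Now we walk the path from the reactant end. Unless something else is named, an energy here is an electronic energy at B3LYP-D3(BJ)/def2-SVP in the gas phase, and a barrier is counted from the minimum at the reactant end of the path. By bond order is meant the Wiberg bond order in the IAO basis. Look at the two bonds on C4: at 1% of the stretch of the path in which the bonds change the electronic energy at B3LYP-D3(BJ)/def2-SVP in the gas phase is 8.7 kcal/mol above the minimum at the reactant end of the path, with N10-C4 at 1.43 Å (bond order 1.04), C4-C6 at 1.70 Å (0.79). Do the two bonds to C4 change one after the other? The blind forecast that C4-C6 would change before N10-C4 along the path has the numbers leaning in its favour: they put C4-C6 ahead, though not by enough on every measure for a firm call. At C4 once more, at 51% of the stretch of the path in which the bonds change the electronic energy at B3LYP-D3(BJ)/def2-SVP in the gas phase is 46.9 kcal/mol above the minimum at the reactant end of the path, with N10-C4 at 2.04 Å (bond order 0.37), C4-C6 at 2.23 Å (0.29). The point at 51% of that stretch is not the path's end: its energy stands 6.6 kcal/mol above the minimum at the product end of the path. The step comes with a 40.3 kcal/mol reaction energy in electronic energy between the minima at the two ends of the path at B3LYP-D3(BJ)/def2-SVP in the gas phase.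

Where does the transition state lie? The transition state lies at 63% of the stretch of the path in which the bonds change. The blind forecast that the transition state would be late holds: judged by how far the bond changes have come at the transition state, 79% on average (under 40% early, over 60% late), the transition state is late; the per cent of the stretch says where it lies on the way, which is another measure. On the shape of the path, the blind forecast that the path would run in two stages does not hold: the path has a single stage. How high is the climb? We find a 43.6 kcal/mol barrier in electronic energy above the minimum at the reactant end of the path at ωB97M-V/def2-TZVP//B3LYP-D3(BJ)/def2-SVP in the gas phase. Beside it stands a 47.7 kcal/mol barrier in electronic energy above the minimum at the reactant end of the path at B3LYP-D3(BJ)/def2-SVP in the gas phase. The blind forecast of 38.0 kcal/mol for the barrier in electronic energy above the minimum at the reactant end of the path at B3LYP-D3(BJ)/def2-SVP in the gas phase was 9.7 kcal/mol too low. On the same geometries the more reliable ωB97M-V/def2-TZVP gives this step a reaction energy of +30.8 kcal/mol.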